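`CCC[C:9](=[CH2:7])[CH2:2][B-:3](F)(F)[N+:6](C)=[CH2:1]>>CCC[C:9]([CH2:7][CH2:1][N:6](C)[B:3](F)F)=[CH2:2]`

`C[N+:6]([B-:3](F)(F)[CH2:2][C:9](c1ccco1)=[CH2:7])=[CH2:1]>>C[N:6]([B:3](F)F)[CH2:1][CH2:7][C:9](c1ccco1)=[CH2:2]`

Taken from left to right as drawn, each of the two reactions is a transfer of the allyl group from boron to the imine carbon within the adduct of an allylborane with an imine, over a ring of six, giving an aminoborane.

The single change between the two structures is the group on C9: a propyl chain in the propyl member, and in the 2-furyl member a 2-furyl ring, bonded through the ring carbon next to its oxygen. On the left-hand side of each reaction stands one molecule with two formal charges. B3 bears two fluorines and the negative charge, and it is bonded to C2 and N6. N6 bears a methyl group and the positive charge, and it is double-bonded to the methylene carbon C1. C2 is joined to C9, which is double-bonded to the terminal methylene carbon C7. On the right-hand side stands one aminoborane with no formal charges, in which B3 has three bonds and C2 is the terminal methylene carbon. In both reactions, C7-C1 is a new bond on the right-hand side, and C2-B3 is lost. N6-C1 drops to a single bond, C7-C9 drops to a single bond, and C9-C2 rises to a double bond. On each side the varied group sits on C9, an atom whose bonds change, next to C2 and C7.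

A reaction energy is, for both members, the difference between the reactant and the product, each at its lowest located minimum, left-hand side subtracted from right-hand side; the structures of reactants and products were optimised once, at B3LYP-D3(BJ)/def2-SVP, and their harmonic frequencies come from that level too; lower means further towards the negative; at 1.0 kcal/mol or less apart, two reaction energies are too close to call; what is compared throughout is the reaction energy at B3LYP-D3(BJ)/def2-SVP in the gas phase; each free energy is that of ideal gases at 1 atm and 298.15 K.

In electronic energy the propyl member shows a reaction energy of -23.4 kcal/mol, the 2-furyl member one of -23.4 kcal/mol: to the tenth the two values agree, too close to call.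

The reaction energies in free energy are -22.5 kcal/mol (the propyl member) and -21.2 kcal/mol (the 2-furyl member); the propyl member's reaction energy is the lower of the two, by 1.3 kcal/mol.

The 2-furyl member's reaction energy less the propyl member's equals the energy of an exchange on paper, in which the 2-furyl member's reaction runs forwards and the propyl member's backwards.

As the kind of energy changes, the propyl member's reaction energy shifts by +0.9 kcal/mol, the 2-furyl member's by +2.2 kcal/mol; the difference was 0.0 kcal/mol and becomes +1.3 kcal/mol: a change of 1.3 kcal/mol.

For 182 counted pairs from 134 reactions of the class, a reaction energy shifts by 1.7 kcal/mol in the median, a difference by 0.5 kcal/mol (sizes only); eight in ten differences change by 0.9 kcal/mol at most; 102 pairs can be ranked in electronic energy, and in free energy the ranking is unchanged in 87, reversed in none and lost, as too close, in 15; the pairs counted for the class include this pair.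

Looking ahead to the next pair of this class, estimate the difference in free energy by the one in electronic energy; eight times out of ten the two lie within 0.9 kcal/mol; of the 102 ranked pairs the ranking survives in 87; a difference changes by 0.5 kcal/mol in the median, a reaction energy on its own shifts by 1.7 kcal/mol: at least twice as much; agreement between the two settings is counted; the accuracy of the harmonic treatment is a separate matter.

For this pair the rule is off by 1.3 kcal/mol, a miss outside the 0.9 kcal/mol that covers eight pairs in ten; in electronic energy no lower member can be named, while in free energy the propyl member lies lower.

How often such an estimate holds was counted on some computed cases of the class; for further cases it may hold less often.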